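An ethyl group and three hydroxyl groups sit on one carbon of the first molecule, and the second molecule is carbon dioxide: `C[CH2:1][C:3](O)(O)[OH:2].O=[C:7]=[O:9]>>O[C:3](O)=[O:2].C[CH2:1][C:7](=O)[OH:9]`. What changes in this step is this: a carbon-carbon bond forms, a hydrogen-oxygen bond forms, a carbon-carbon bond breaks, a hydrogen-oxygen bond breaks, a carbon-oxygen single bond becomes a double bond and a carbon-oxygen double bond becomes a single bond; the class of this step holds steps that start from two molecules, taken from a public data set and computed anew, that share one pattern of such changes with it. The class takes in which changing bonds share an atom and leaves out all else in a structure; in size the members go up to 10 non-hydrogen atoms.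

Which atoms of the first molecule take part? C3 is the carbon with the three oxygens, and C1 is the methylene carbon of the ethyl group, joined to C3 and bearing the methyl group. O2 is one of the three hydroxyl oxygens and carries H2; the other two hydroxyl groups sit on C3 beside it.

Which atoms of carbon dioxide take part? C7 is the central carbon, double-bonded to O9 and to a second oxygen that bears no label.

Which bonds change between these atoms? C1-C3 breaks and C1-C7 forms, taking the ethyl group from C3 to C7. H2-O2 breaks and O9-H2 forms, taking H2 from O2 to O9. C3-O2 rises to a double bond and C7-O9 drops to a single bond. At the saddle point, C1, C3, O2, H2, O9 and C7 form a ring of six atoms.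

What is new in the products? C7 now bears the ethyl group, a hydroxyl group and a double-bonded oxygen, which makes propanoic acid. C3 now bears a double-bonded oxygen and two hydroxyl groups, which makes carbonic acid.

The geometries come from B3LYP-D3(BJ)/def2-SVP; the barriers, electronic energies in the gas phase, count from the separated molecules. The barrier of this step: 68.8 kcal/mol at B3LYP/def2-SVP; 62.9 kcal/mol at B3LYP-D3(BJ)/def2-SVP; the move, -5.9 kcal/mol. The class's own record, 119 steps computed alike: a median move of -6.4 kcal/mol, eight of ten from -8.1 kcal/mol to -5.0 kcal/mol: this step lies inside that span. For a next step of this class computed alike: add the class's median to the barrier at B3LYP/def2-SVP and allow for 1.7 kcal/mol: in eight of ten or more of these steps the sum lay that near the barrier at B3LYP-D3(BJ)/def2-SVP. Left as it stands, this step's 68.8 kcal/mol at B3LYP/def2-SVP lies 5.9 kcal/mol from its barrier at B3LYP-D3(BJ)/def2-SVP; once the median is added the distance is 0.5 kcal/mol (the sum: 62.4 kcal/mol): within the allowance. This step is itself among the 119 steps counted.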